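How far along its path has the saddle point of this step come, and where does that place the step among the steps of its class? At the reactant end of the path every bond stands as drawn in `COc1ccc([C:3]2=[CH:5][CH2:6][C:4](=[O:8])[C@@H:2]2C)cc1>>COc1ccc(/[C:3]([CH:5]=[CH2:6])=[CH:2]\C)cc1.[C-:4]#[O+:8]`. The step drawn here, read from left to right, is a cheletropic loss of carbon monoxide from a cyclic ketone to a diene.

The reactant is a five-membered cyclic ketone. Going round the ring from the carbonyl carbon C4, one meets C6, a methylene carbon; then C5, which bears one hydrogen; then C3, joined to C5 by the one carbon-carbon double bond of the ring; then C2, which bears one hydrogen and is bonded to C4. The carbonyl carbon holds O8 by a double bond, and its two other bonds, to C6 and to C2, both lie in the ring.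

The substituents stand on neighbouring atoms. C2 carries a methyl group and is a stereocentre as drawn. C3 carries a phenyl ring with a methoxy group in the para position. C5 and C6 carry hydrogens alone, and C4 carries nothing beyond O8.

Two molecules stand at the product end. One is carbon monoxide, made of C4 and O8. The other is the open-chain diene `[CH2:6]=[CH:5]/[C:3](=[CH:2]/C)c1ccc(OC)cc1`, whose four chain atoms run C6, C5, C3, C2. C6 is now its methylene end, C2 bears the methyl group and one hydrogen, and C3 still bears the methoxyphenyl group.

Two bonds break, and both are bonds of C4: C6-C4 breaks and C2-C4 breaks. No bond forms between atoms that were unbonded in the reactant. The other changes are changes of order. C6-C5 rises to a double bond, C3-C2 rises to a double bond, and C5-C3 drops to a single bond, which now stands between the two double bonds of the diene. C4-O8 rises to the triple bond of carbon monoxide. The stereocentre at C2 is gone in the diene, where C2 is a doubly bonded carbon. The two breaking bonds differ as drawn: C6-C4 ends at a methylene carbon, and C2-C4 ends at the carbon with the methyl group, next to the carbon with the methoxyphenyl group.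

Counted from the minimum at the reactant end of the path, the energies are electronic, at B3LYP-D3(BJ)/def2-SVP in the gas phase; how far a bond has come is measured by the share made of its change in Wiberg bond order from end to end of the path. 53.7 kcal/mol up to the saddle point, +29.7 kcal/mol from end to end of the path. The saddle point in numbers: C6-C4 2.13 Å (bond order 0.40) and C2-C4 2.10 Å (bond order 0.41). At the saddle point the two breaking bonds have come 58% of their way on the mean; its class, 333 steps computed alike, has a median of 58%, with eight of ten from 56% to 60%: this step lies inside that span. Up to a reaction energy of +28.4 kcal/mol, their median, these steps make up the less uphill half, with saddle points at a median of 57%; the other half at 58%: within a point of each other: in this class the two halves do not part; this step is of the more uphill half. Beside two other classes computed alike, from the most downhill on, each with its median reaction energy and the median of how far the bonds have come at its saddle points: an addition of a singlet carbene to an alkyne (a cyclopropene forms), 45 steps: -66.8 kcal/mol, 26%; a cycloreversion of a primary ozonide to a carbonyl oxide and a carbonyl compound, 32 steps: -10.1 kcal/mol, 54%; this step's class, 333 steps: +28.4 kcal/mol, 58%. On a next step of this step's class allow for 2 points to either side of the class's median: eight of ten or more of its steps lie within that.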